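`N#C[C:5](C#N)=[CH:8][CH2:2][N:4]=[N+:3]=[N-:9]`

One change only, and it sits on C5: the cyano member carries two cyano groups there, the 1,3-dioxolan-2-yl member two 1,3-dioxolan-2-yl groups. The rest is the same azide skeleton in both, `N#CC(C#N)=CCN=[N+]=[N-]` for the cyano member and `[N-]=[N+]=NCC=C(C1OCCO1)C1OCCO1` for the other. Drawn out with labels for the 1,3-dioxolan-2-yl member, the step is `C1COC([C:5](C2OCCO2)=[CH:8][CH2:2][N:4]=[N+:3]=[N-:9])O1>>C1COC([C:5](C2OCCO2)([N:9]=[N+:3]=[N-:4])[CH:8]=[CH2:2])O1`, and the cyano member has the same labels on the same atoms.

Read the drawing along the chain. C5 is double-bonded to C8, C8 is joined to C2, and C2 carries the azide through N4. The terminal nitrogen N9 ends up on C5: N9-C5 forms and N4-C2 breaks. C8-C5 drops to a single bond and C2-C8 rises to a double bond. The azide has moved from one end of the three-carbon unit to the other.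

Where does the changed pair sit? Directly on a reacting atom: C5 gains a bond, and both groups stay on it. C2 lies at the opposite end, reached from C5 through C8.

Open questions for my later self: what does swapping the pair do to the barrier? Does the change show up at N9-C5, right beside the groups, at N4-C2, at the opposite end, or at both? And where does the step end up in energy?

What follows is electronic energy at ωB97M-V/def2-TZVP on geometries from B3LYP-D3(BJ)/def2-SVP in the gas phase wherever nothing else is named, with each barrier counted from the reactant at its lowest located minimum. For the barrier itself, going from the cyano member to the 1,3-dioxolan-2-yl member lowers the barrier in electronic energy above the reactant at its lowest located minimum at ωB97M-V/def2-TZVP//B3LYP-D3(BJ)/def2-SVP in the gas phase by 8.4 kcal/mol, from 35.2 kcal/mol to 26.8 kcal/mol.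

On to the two transition states. Charges are IAO charges and bond orders are Wiberg bond orders in the IAO basis, at B3LYP-D3(BJ)/def2-SVP. On where each sits along the path, the transition state is central in both members.

Start at the bond beside the changed groups: N9-C5 at the transition state of the 1,3-dioxolan-2-yl member, 2.13 Å, is longer than that bond at the transition state of the cyano member, 2.08 Å. Then the bond at the opposite end of the chain: N4-C2 at the transition state of the cyano member, 2.29 Å, is longer than that bond at the transition state of the 1,3-dioxolan-2-yl member, 2.09 Å. Now each member on its own, the two distances against each other. N4-C2 at the transition state of the cyano member, 2.29 Å, is longer than N9-C5, 2.08 Å. N4-C2 at the transition state of the 1,3-dioxolan-2-yl member, 2.09 Å, is shorter than N9-C5, 2.13 Å.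

Next the charges, atom by atom. At the terminal nitrogen, the charge on N9 at the transition state of the 1,3-dioxolan-2-yl member, -0.33 e, is more negative than that at the transition state of the cyano member, -0.27 e. At the nitrogen departing from carbon, the charge on N4 at the transition state of the cyano member, -0.23 e, is more positive than that at the transition state of the 1,3-dioxolan-2-yl member, -0.28 e. On the carbon it departs from, the charge on C2 at the transition state of the cyano member, -0.18 e, and that at the transition state of the 1,3-dioxolan-2-yl member, -0.18 e, are about the same. And on the atom that holds the changed groups, the 1,3-dioxolan-2-yl member has a charge of 0.05 e on C5 at the transition state of the 1,3-dioxolan-2-yl member and the cyano member a charge of 0.03 e on C5 at the transition state of the cyano member.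

Where does the step end? The reaction energy in electronic energy between the separate, relaxed molecules of the two sides at ωB97M-V/def2-TZVP//B3LYP-D3(BJ)/def2-SVP in the gas phase for the 1,3-dioxolan-2-yl member, -1.8 kcal/mol, is lower than that for the cyano member, 11.2 kcal/mol.

One more energy pair, taken at the level of the geometries: the barrier in electronic energy above the reactant at its lowest located minimum at B3LYP-D3(BJ)/def2-SVP in the gas phase for the 1,3-dioxolan-2-yl member, 24.6 kcal/mol, is lower than that for the cyano member, 32.3 kcal/mol.

Does the N4-C2 distance at the transition state go along with the barrier here?

In this pair the lower barrier in electronic energy above the reactant at its lowest located minimum at ωB97M-V/def2-TZVP//B3LYP-D3(BJ)/def2-SVP in the gas phase goes with the shorter N4-C2 distance at the transition state.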